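The hydrogen member: `C[Si](C)(C)C[NH2+:9][BH3-:8].[CH2:3]=[O:1]>>C[Si](C)(C)C[NH:9][BH2:8].[CH3:3][OH:1]`

The methyl member: `C[Si](C)(C)C[NH2+:9][BH3-:8].C[CH:3]=[O:1]>>C[Si](C)(C)C[NH:9][BH2:8].C[CH2:3][OH:1]`

As drawn, from left to right, either reaction is a transfer of two hydrogens from an amine borane to a carbonyl group.

The amine borane is the same in both reactions. Its nitrogen, N9, is drawn with a plus charge and carries H9, a second hydrogen and a trimethylsilylmethyl group. N9 is bonded to boron, B8, which is drawn with a minus charge and carries three hydrogens, one of them H8.

The bond changes are also the same. On the amine borane, H9-N9 and B8-H8 break. H9 goes to the carbonyl oxygen, O1, and H8 to the carbonyl carbon, C3, so H9-O1 and H8-C3 form. C3-O1 drops to a single bond.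

The carbonyl partner is where the two differ. In the hydrogen member it is formaldehyde, with two hydrogens on C3. In the methyl member it is acetaldehyde, with one hydrogen and one methyl group on C3. That one group is the change, and it sits directly on C3, an atom that gains a bond to the former H8.

The products are an aminoborane, neutral as drawn, with one hydrogen on N9 and two on B8, and an alcohol: methanol from the hydrogen member, ethanol from the methyl member.

Each structure is the one optimised at B3LYP-D3(BJ)/def2-SVP, whatever the level of its energy; a gap is called only where it is larger than 1.0 kcal/mol; all barriers here are electronic energies in the gas phase; the two barriers have one kind of zero: the separated molecules.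

The hydrogen member's barrier stands at 2.0 kcal/mol and the methyl member's at 5.3 kcal/mol at M06-2X/def2-TZVP; between the two lies a gap of 3.3 kcal/mol, the hydrogen member being the lower.

At ωB97M-V/def2-TZVP the calculation gives 3.5 kcal/mol for the hydrogen member and 6.9 kcal/mol for the methyl member, a gap of 3.4 kcal/mol with the hydrogen member as the lower.

With the change of level the hydrogen member's barrier moves by +1.5 kcal/mol and the methyl member's by +1.6 kcal/mol; the methyl member's barrier less the hydrogen member's makes a gap of +3.3 kcal/mol before the change and of +3.4 kcal/mol after, a move of 0.1 kcal/mol.

Over 85 counted pairs, made of 88 reactions of this class, 1.9 kcal/mol is the median size of a barrier's move and 0.2 kcal/mol that of a gap's; eight of ten gaps move by 0.3 kcal/mol or less; the order that is called at M06-2X/def2-TZVP, in 49 pairs, stands at ωB97M-V/def2-TZVP in 48, is turned round in none and is too close to call in 1; the count holds this pair too.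

Should a further pair of this class come up, take the gap at M06-2X/def2-TZVP as the estimate of the gap at ωB97M-V/def2-TZVP, usually to within 0.3 kcal/mol; the barriers themselves move at least twice as far: 1.9 kcal/mol in the median against 0.2 kcal/mol; none of these numbers says how accurate either level is.

Here the gap moves by 0.1 kcal/mol and so lies within the 0.3 kcal/mol that eight of ten keep; the hydrogen member has the lower barrier at M06-2X/def2-TZVP and at ωB97M-V/def2-TZVP alike: the order holds.

How often such an estimate holds was counted on some computed cases of the class; for further cases it may hold less often.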